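Look at what is drawn on the board: `CC[C:1](C)=[N+:6]=[N-:3].C[C:8]#[C:7]c1ccoc1>>CC[C@@:1]1(C)[N:6]=[N:3][C:8](C)=[C:7]1c1ccoc1`. What sits on the reacting atoms? C1, the diazo carbon, carries a methyl group and an ethyl group, and it is bonded to N6, which is bonded to the terminal N3. On the alkyne, C7 bears the furan ring and C8 bears a methyl group. Two bonds must form, C1-C7 and N3-C8. The product carries a five-membered ring. As drawn, from left to right, this step is a 1,3-dipolar cycloaddition of a diazo compound to an alkyne.

How high should the climb be? The forecaster reasoned that the alkyl groups on C1 would raise the dipole's highest occupied orbital and speed the reaction. The forecaster judged that an alkyne without an electron-withdrawing group would need a higher barrier than an activated one. And how far down should the product lie? The forecaster argued that trading the triple bond and the weak diazo pi system for two sigma bonds would make the step strongly exothermic.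

Now you need a convention for the count: unless something else is named, an energy here is an electronic energy at ωB97M-V/def2-TZVP on geometries from B3LYP-D3(BJ)/def2-SVP in the gas phase and a barrier is counted from the separated molecules. With that settled, the calculation finds a barrier of 12.4 kcal/mol above the separated molecules, in electronic energy at ωB97M-V/def2-TZVP//B3LYP-D3(BJ)/def2-SVP in the gas phase. The blind forecast of 18.0 kcal/mol for the barrier in electronic energy above the separated molecules at ωB97M-V/def2-TZVP//B3LYP-D3(BJ)/def2-SVP in the gas phase lies 5.6 kcal/mol over the calculated value.

Is that the only place you can start counting? The two partners also form a complex, a minimum of its own. From there you get a barrier of 18.4 kcal/mol above the complex of the two partners, in electronic energy at ωB97M-V/def2-TZVP//B3LYP-D3(BJ)/def2-SVP in the gas phase. How far apart do the two starting points lie? Counted from the complex of the two partners the barrier in electronic energy at B3LYP-D3(BJ)/def2-SVP in the gas phase is 7.9 kcal/mol higher than counted from the separated molecules. The depth of the complex is no sharp number here: in a double-zeta basis close partners borrow each other's basis functions, and that lowers both the complex and the transition state by a few kcal/mol against the separated molecules.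

Now keep the geometries as they are and change the method. With the saddle point and the minima on both sides kept as optimised at B3LYP-D3(BJ)/def2-SVP, the barrier in electronic energy above the separated molecules in the gas phase comes to 9.6 kcal/mol at B3LYP-D3(BJ)/def2-SVP, 8.0 kcal/mol at B3LYP-D3(BJ)/6-31G(d), 11.1 kcal/mol at PBE0-D3(BJ)/def2-TZVP, 14.8 kcal/mol at ωB97X-D/def2-TZVP and 12.4 kcal/mol at ωB97M-V/def2-TZVP. Take each method against the geometry's own level: from B3LYP-D3(BJ)/def2-SVP to B3LYP-D3(BJ)/6-31G(d)//B3LYP-D3(BJ)/def2-SVP the barrier, counted from the separated molecules, falls by 1.6 kcal/mol; both barriers are in electronic energy in the gas phase. Next, from B3LYP-D3(BJ)/def2-SVP to PBE0-D3(BJ)/def2-TZVP//B3LYP-D3(BJ)/def2-SVP the barrier, counted from the separated molecules, rises by 1.5 kcal/mol; both barriers are in electronic energy in the gas phase. Then, from B3LYP-D3(BJ)/def2-SVP to ωB97X-D/def2-TZVP//B3LYP-D3(BJ)/def2-SVP the barrier, counted from the separated molecules, rises by 5.2 kcal/mol; both barriers are in electronic energy in the gas phase.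

And if you surround the molecules with a continuum? Going from the gas phase to a conductor-like polarizable continuum model of acetonitrile at B3LYP-D3(BJ)/def2-SVP, in electronic energy, raises the barrier, counted from the separated molecules, by 2.0 kcal/mol, and going from the gas phase to the SMD (solvation model based on density) continuum model of acetonitrile at B3LYP-D3(BJ)/def2-SVP, in electronic energy, raises the barrier, counted from the separated molecules, by 2.4 kcal/mol. For the second solvent, going from the gas phase to a conductor-like polarizable continuum model of toluene at B3LYP-D3(BJ)/def2-SVP, in electronic energy, raises the barrier, counted from the separated molecules, by 1.1 kcal/mol, and going from the gas phase to the SMD (solvation model based on density) continuum model of toluene at B3LYP-D3(BJ)/def2-SVP, in electronic energy, raises the barrier, counted from the separated molecules, by 2.1 kcal/mol.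

Where does the step lead? The path shows a -54.6 kcal/mol reaction energy between the minima at the two ends of the path, in electronic energy at ωB97M-V/def2-TZVP//B3LYP-D3(BJ)/def2-SVP in the gas phase. The optimising level gives a -49.2 kcal/mol reaction energy between the minima at the two ends of the path, in electronic energy at B3LYP-D3(BJ)/def2-SVP in the gas phase. The separated species show a -61.0 kcal/mol reaction energy between the separate, relaxed molecules of the two sides, in electronic energy at ωB97M-V/def2-TZVP//B3LYP-D3(BJ)/def2-SVP in the gas phase. The blind forecast of -46.0 kcal/mol for the reaction energy in electronic energy between the separate, relaxed molecules of the two sides at ωB97M-V/def2-TZVP//B3LYP-D3(BJ)/def2-SVP in the gas phase lies 15.0 kcal/mol over the calculated value.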